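What has to change among the atoms to get from one side of `CC(C)C=[C:7]=[O:2].CO[C:8](C)=[C:9]=O>>CO[C@@:8]1(C)/[C:7](=C/C(C)C)[O:2][C:9]1=O` to the other?

The bonds to be made are C8-C7 and C9-O2. As drawn, from left to right, this step is a [2+2] cycloaddition of two ketenes to a 4-alkylidene beta-lactone (the diketene type).

Start with the left side. The molecule `CC(C)C=[C:7]=[O:2]` is a ketene with an isopropyl group and a hydrogen on its terminal carbon; its central carbon is C7, and its oxygen is O2. The second molecule, `CO[C:8](C)=[C:9]=O`, is also a ketene: its central carbon is C9, and its terminal carbon, C8, bears a methoxy group and a methyl group.

On the right side stands one molecule, `CO[C@:8]1(C)[C:9](=O)[O:2]/[C:7]1=C\C(C)C`. The new C8-C7 bond joins C8, the carbon bearing the methoxy group, to the central ketene carbon C7. The new C9-O2 bond joins the central ketene carbon C9 to the oxygen O2, and this link is the ester link of the lactone. C8-C9 drops to a single bond, and C7-O2 drops to a single bond. A ring of four atoms has closed, made up of C8, C7, O2 and C9.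

The drawing also gives two details of the product. C8 is a stereocentre with a defined configuration, and the double bond from C7 to the carbon bearing the isopropyl group lies outside the ring and has a defined geometry.

For both reaction energies the reactant side's energy is taken off the product side's: a difference between the separate, relaxed molecules of the two sides; throughout this class two molecules become one; the level is B3LYP-D3(BJ)/def2-SVP in the gas phase, for geometries and harmonic frequencies too; 298.15 K, every species an ideal gas at 1 atm. The electronic reaction energy of this step, -40.7 kcal/mol, becomes -22.8 kcal/mol in free energy: the correction amounts to +17.9 kcal/mol. By itself the entropy term is +15.0 kcal/mol: of two molecules' translation and rotation only one molecule's is left in the product; the remaining +2.9 kcal/mol of the correction comes from zero-point energy and thermal enthalpy. Leaving the class aside and counting all 22,021 computed steps in which two molecules become one, none larger than 28 non-hydrogen atoms, the corrections have their median at +18.1 kcal/mol; +16.1 kcal/mol to +19.7 kcal/mol holds four in five; without a class to go by, the estimate is the electronic reaction energy plus 18.1 kcal/mol, give or take 2.0 kcal/mol. The margin is too narrow for some kinds of joining, though, whose correction is only about 15 kcal/mol. Set apart as this class, 134 counted steps show a median correction of +17.4 kcal/mol, with +16.9 kcal/mol to +18.1 kcal/mol for four in five; this step's own correction lies inside that range. With the class known, add 17.4 kcal/mol to a further step's electronic reaction energy to get the one in free energy, with a margin of 0.7 kcal/mol (how far that range reaches from its median); the two margins come from how far the corrections scatter; the error of the level itself is in neither. For this step the coarser estimate is -22.6 kcal/mol, the computed value -22.8 kcal/mol: 0.2 kcal/mol away, inside the coarser rule's margin of 2.0 kcal/mol. The class's rule yields -40.7 kcal/mol plus 17.4 kcal/mol, that is -23.3 kcal/mol, and leaves 0.5 kcal/mol to the computed -22.8 kcal/mol: inside the class's margin of 0.7 kcal/mol; the nearer estimate is the coarser one.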